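B: At the transition state of this step, how close is the alcohol oxygen to the acetyl carbon, and which oxygen holds the proton more tightly?

A: Look at the drawing: `C([C@@H]1[C@@H](O)[C@H](O)[C@@H](O)[C@@H]([C@H](c2ccc(cc2)C#N)[OH:9])O1)O.[n+:7]1([C:6](=O)C)ccc(cc1)N(C)C.[O-:3]C(=O)C(C)C>>C(c1ccc(cc1)[C@H]([O:9][C:6](C)=O)[C@@H]1[C@@H]([C@@H](O)[C@@H]([C@H](O1)CO)O)O)#N.O=C([OH:3])C(C)C.CN(c1cc[n:7]cc1)C`

A: The drawing shows an acyl transfer from an acyl pyridinium ion to an alcohol, with a carboxylate taking the proton.

B: What has to change?

A: O9-C6 forms and H9-O3 forms. C6-N7 breaks and O9-H9 breaks.

B: What stands around those atoms?

A: C6 carries a methyl group and a carbonyl oxygen. N7 is the positively charged nitrogen of a pyridine ring with a dimethylamino group on the ring carbon opposite it. O3 belongs to the carboxylate of the isobutyrate, which bears the negative charge. O9 is a hydroxyl oxygen on a carbon that carries a benzene ring with a cyano group, and a second ring.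

B: What is that second ring?

A: It has six ring atoms, one of them oxygen, and it bears hydroxyl groups and a hydroxymethyl group.

B: How long are the four bonds at the saddle point, and which oxygen is nearer the proton there?

A: The computed structure shows O9-C6 of length 2.00 Å and H9-O3 at 1.14 Å and C6-N7 at 1.53 Å and O9-H9 at 1.28 Å at the transition state.

B: And on the reactant side, the two bonds that break?

A: There the calculation shows C6-N7 measuring 1.47 Å at the path's reactant end and an O9-H9 distance of 0.99 Å at the path's reactant end.

B: The two new bonds in the product?

A: The computed geometry has O9-C6 at 1.37 Å at the product end of the path and an H9-O3 distance of 0.98 Å at the end of the path.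

B: And the bond orders at C6?

A: Here, the Wiberg bond orders stem from GFN2-xTB. The two bonds at C6 show O9-C6 with a bond order of 0.29 at the saddle and C6-N7 with a bond order of 0.82.

B: At H9?

A: The two bonds at H9 show O9-H9 with a bond order of 0.30 and H9-O3 with a bond order of 0.52.

B: How high is the barrier?

A: Gas-phase electronic energy is meant, counted from the path's first minimum; at the reactant end the molecules lie together as one complex. Behind the energies and structures stands OrbMol v2 (a neural network potential). The potential approximates ωB97M-V/def2-TZVPD. The electronic energies were corrected by a small network trained on related steps at the potential's target DFT level. The step comes with an activation barrier of 9.4 kcal/mol. The barrier starts from one conformer and arrangement of the partners, and a lower one is not ruled out.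

B: And where does the step finish?

A: It comes out with a -10.0 kcal/mol reaction energy, between the two end minima, with the products together as one complex. Zero-point energy is not part of the electronic energies, and a hydrogen moves in this step. Not drawn is a hydrogen bond at all three points, from a hydroxyl hydrogen that stays on its atom to an oxygen (two bonds from O3). At the end of this path the pyridine has left the carbon; a shallow tetrahedral adduct on the way is not ruled out at the reference level.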